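What has to be known before any number means anything? Start with the bonds: in `O=[c:3]1[o:2][n:4][c:9](-[c:7]2cccc(-c3ccc(Br)cc3)c2)[o:6]1>>O=[C:3]=[O:2].Brc1ccc(-c2ccc[c:7]([N:4]=[C:9]=[O:6])c2)cc1`, C7-N4 forms, while C7-C9, N4-O2 and C3-O6 break. The drawn reactant holds C3, O2, N4, C9 and O6 in a five-membered ring, with the aryl carbon C7 bonded to C9. On the right, C7 is bonded to N4 instead, the chain N4, C9, O6 stands on the aryl ring as the isocyanate, and C3 and O2 leave with the carbonyl oxygen on C3 as carbon dioxide. C9-O6 rises to a double bond, and O2-C3 rises to a double bond. As drawn, from left to right, this step is a loss of carbon dioxide from a dioxazolone to an isocyanate (the Lossen type).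

A barrier belongs to a level, so the next thing to ask is which level. The saddle point and the minima on both sides were optimised at B3LYP-D3(BJ)/def2-SVP, and every other level here is a single point on those geometries. How high is the barrier at that level? How far does the number differ at each of the others? One convention has to stand ahead of the answers: unless something else is named, an energy here is an electronic energy at B3LYP-D3(BJ)/def2-SVP in the gas phase, and a barrier is counted from the reactant at its lowest located minimum.

Take the shifts ahead of the barriers, one level at a time. What does the single point at PBE0-D3(BJ)/def2-SVP do? Set against B3LYP-D3(BJ)/def2-SVP, PBE0-D3(BJ)/def2-SVP//B3LYP-D3(BJ)/def2-SVP raises the barrier, counted from the reactant at its lowest located minimum, by 7.5 kcal/mol, both in electronic energy in the gas phase. And the single point at M06-2X/def2-TZVP? Set against B3LYP-D3(BJ)/def2-SVP, M06-2X/def2-TZVP//B3LYP-D3(BJ)/def2-SVP raises the barrier, counted from the reactant at its lowest located minimum, by 7.5 kcal/mol, both in electronic energy in the gas phase. What remains is ωB97X-D/def2-TZVP. Set against B3LYP-D3(BJ)/def2-SVP, ωB97X-D/def2-TZVP//B3LYP-D3(BJ)/def2-SVP raises the barrier, counted from the reactant at its lowest located minimum, by 3.5 kcal/mol, both in electronic energy in the gas phase.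

A shift alone leaves the height itself open, and the height is the figure a reader will quote. The calculation's starting figure is a barrier of 42.2 kcal/mol in electronic energy above the reactant at its lowest located minimum at B3LYP-D3(BJ)/def2-SVP in the gas phase. The first single point then gives a barrier of 49.7 kcal/mol in electronic energy above the reactant at its lowest located minimum at PBE0-D3(BJ)/def2-SVP//B3LYP-D3(BJ)/def2-SVP in the gas phase. The second yields a barrier of 49.7 kcal/mol in electronic energy above the reactant at its lowest located minimum at M06-2X/def2-TZVP//B3LYP-D3(BJ)/def2-SVP in the gas phase. The third yields a barrier of 45.8 kcal/mol in electronic energy above the reactant at its lowest located minimum at ωB97X-D/def2-TZVP//B3LYP-D3(BJ)/def2-SVP in the gas phase.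

One question is still open: how do the two ends of the step stand against each other? The same four levels answer it. The calculation places the two sides at a reaction energy of -41.1 kcal/mol in electronic energy between the separate, relaxed molecules of the two sides at B3LYP-D3(BJ)/def2-SVP in the gas phase. The first single point gives a reaction energy of -35.8 kcal/mol in electronic energy between the separate, relaxed molecules of the two sides at PBE0-D3(BJ)/def2-SVP//B3LYP-D3(BJ)/def2-SVP in the gas phase. The second yields a reaction energy of -39.7 kcal/mol in electronic energy between the separate, relaxed molecules of the two sides at M06-2X/def2-TZVP//B3LYP-D3(BJ)/def2-SVP in the gas phase. The third yields a reaction energy of -42.5 kcal/mol in electronic energy between the separate, relaxed molecules of the two sides at ωB97X-D/def2-TZVP//B3LYP-D3(BJ)/def2-SVP in the gas phase.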